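Start with the cation `CC(C)[N+:1](C)(C)[CH3:9]`. Its nitrogen N1 carries a formal positive charge and four carbon groups: three methyl groups and an isopropyl group. One of the three methyl groups, the one with the carbon C9, is the reacting one. C9 bears three hydrogens and has N1 as its only neighbour other than hydrogen. The other partner is `[OH-:5]`, in which O5 bears one hydrogen and a formal negative charge.

The reaction as drawn is `[OH-:5].CC(C)[N+:1](C)(C)[CH3:9]>>[OH:5][CH3:9].CC(C)[N:1](C)C`.

Reading the two sides, one bond forms and one breaks: O5-C9 forms, and C9-N1 breaks. The isopropyl group and the two remaining methyl groups stay on N1 in the neutral amine `CC(C)N(C)C`, and C9 keeps its three hydrogens in `CO`. Neither product carries a formal charge.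

The step drawn here, read from left to right, is a bimolecular nucleophilic substitution at an onium salt by an anion.

What the drawing leaves open is a matter of distances and energies: how far apart these atoms stand along the way, where the transition state lies, and how high it stands. For these the calculation has to speak. Here the level is B3LYP-D3(BJ)/ma-def2-SVP (with p functions on hydrogen) in a conductor-like polarizable continuum model of acetonitrile, energies are told in electronic energy and a barrier is measured from the complex of the two partners, save where something else is named; the geometries were optimised in that medium too. Bond orders are Wiberg bond orders in the IAO basis. The path runs in one stage.

How far does O5 stand from C9 near the start of the stretch in which the bonds change, and how far does C9 stand from N1? In the calculation, the point at 2% of the stretch of the path in which the bonds change has an electronic energy at B3LYP-D3(BJ)/ma-def2-SVP (with p functions on hydrogen) in a conductor-like polarizable continuum model of acetonitrile of 9.2 kcal/mol above the complex of the two partners, with 2.47 Å for O5-C9 (bond order 0.06), 1.54 Å for C9-N1 (0.88).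

Where does the transition state lie? The transition state comes at 45% of the stretch of the path in which the bonds change. Judged by how far the bond changes have come at the transition state, 44% on average (under 40% early, over 60% late), the transition state is central; the per cent of the stretch says where it lies on the way, which is another measure.

How high is the climb to that transition state? The calculation arrives at a 23.6 kcal/mol barrier at B3LYP-D3(BJ)/ma-def2-SVP (with p functions on hydrogen) in a conductor-like polarizable continuum model of acetonitrile, in electronic energy, above the complex of the two partners. Beside it stands a 25.1 kcal/mol barrier at ωB97M-V/def2-TZVP//B3LYP-D3(BJ)/ma-def2-SVP (with p functions on hydrogen) in a conductor-like polarizable continuum model of acetonitrile, in electronic energy, above the complex of the two partners.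

Now the same two bonds again, O5-C9 and C9-N1: what lengths and bond orders do they carry near the far end of the stretch? On the computed path, the point at 95% of the stretch of the path in which the bonds change has an electronic energy at B3LYP-D3(BJ)/ma-def2-SVP (with p functions on hydrogen) in a conductor-like polarizable continuum model of acetonitrile of 2.6 kcal/mol below the complex of the two partners, with 1.51 Å for O5-C9 (bond order 0.89), 2.43 Å for C9-N1 (0.06). From the point at 95% of that stretch the energy has 10.9 kcal/mol yet to fall to the minimum at the product end of the path. The step has a -13.5 kcal/mol reaction energy at B3LYP-D3(BJ)/ma-def2-SVP (with p functions on hydrogen) in a conductor-like polarizable continuum model of acetonitrile, in electronic energy, between the minima at the two ends of the path.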